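The bonds that have to be made in `C1C[C:2]([CH:1]=[CH2:8])=[CH:4]C1.c1coc([CH:7]=[S:9])n1>>c1coc([C@@H:7]2[C@@H:4]3CCC[C:2]3=[CH:1][CH2:8][S:9]2)n1` are C4-C7 and C8-S9, both new; C4-C2 drops to a single bond, C1-C8 drops to a single bond, and C7-S9 drops to a single bond. As drawn, from left to right, this step is a hetero-Diels-Alder reaction of a diene with a thiocarbonyl compound. The diene `[CH2:8]=[CH:1][C:2]1=[CH:4]CCC1` is a cyclopentene: C2 and C4 are its doubly bonded ring carbons, C2 carries a vinyl group made of C1 and C8, and C4 carries one hydrogen. C8 is a methylene end. The partner `[S:9]=[CH:7]c1ncco1` is a thioaldehyde: C7 carries one hydrogen, is doubly bonded to S9, and is joined to the carbon between oxygen and nitrogen of an oxazole ring. C2-C1 rises to a double bond. The product `[CH:1]1=[C:2]2CCC[C@H:4]2[C@@H:7](c2ncco2)[S:9][CH2:8]1` contains a six-membered ring of C7, C4, C2, C1, C8 and S9, fused to the five-membered carbocycle through C2 and C4. In this ring, S9 stands between C7 and C8, and C8 is a methylene group. C7 carries the oxazole ring and one hydrogen, C4 carries one hydrogen, and both are drawn as stereocentres. A reaction energy is the difference between the separate, relaxed molecules of the two sides; the geometries come from B3LYP-D3(BJ)/def2-SVP and stay the same at both levels; electronic energies in the gas phase are used throughout. This step's reaction energy reads -38.3 kcal/mol at B3LYP-D3(BJ)/def2-SVP and -32.5 kcal/mol at B3LYP-D3(BJ)/def2-TZVP; that is a shift of +5.8 kcal/mol. In this class, with 160 steps counted, shifts run from +4.4 kcal/mol to +6.3 kcal/mol in eight cases of ten, with a median of +5.4 kcal/mol; this step is not among those counted; it lies inside that span. For a further step in this class, add 5.4 kcal/mol to the value at B3LYP-D3(BJ)/def2-SVP, and the result estimates that step's reaction energy at B3LYP-D3(BJ)/def2-TZVP, give or take 1.0 kcal/mol, as far as that span reaches from the median; the margin is on the shift between the two levels alone, not on how accurate either level is. Applied to this step, the rule turns -38.3 kcal/mol into -32.9 kcal/mol (plus 5.4 kcal/mol), where B3LYP-D3(BJ)/def2-TZVP gives -32.5 kcal/mol; the difference, 0.4 kcal/mol, is inside the margin; if the 5.4 kcal/mol is left out, the gap comes to 5.8 kcal/mol. On the same geometries the more reliable ωB97M-V/def2-TZVP gives this step a reaction energy of -42.5 kcal/mol.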